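The bonds to make and break can be read straight off the labels in `C[C:1](C)=[O+:8][O-:5].N#CC1([OH:4])CCCC1>>C[C:1](C)([O:8][OH:5])[O:4]C1(C#N)CCCC1`: C1-O4 forms, O5-H4 forms and O4-H4 breaks. The step drawn here, read from left to right, is an addition of the O-H bond of a single water or alcohol molecule across a carbonyl oxide, computed in the gas phase. Partner A is `C[C:1](C)=[O+:8][O-:5]`, which bears C1, O5 and O8, and partner B is `N#CC1([OH:4])CCCC1`, which bears H4 and O4.

I start the way I would with any new pair of reagents, by looking at what each reacting atom carries. In partner A, C1 carries two methyl groups and a double bond to O8, which bears the formal positive charge, while O5 at the end of the chain bears the formal negative charge. In partner B, O4 is a hydroxyl oxygen on a ring carbon that also carries a cyano group. The ring of partner B has five carbons. In the product, C1 carries O4, O8 and both methyl groups, O8 is joined to O5, and O5 carries the former H4. C1-O8 drops to a single bond, and the formal charges are gone.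

So H4 has to travel from O4 to O5, and O4 has to reach C1. How stretched are these bonds at the top of the climb? Do the hydrogen's two bonds change as one movement? Which partner gives up electrons? How high is the climb, and where does the step end?

The saddle point comes with a single imaginary frequency of 1072i cm-1, and its geometry has C1-O4 at 2.15 Å and O5-H4 at 1.25 Å and O4-H4 at 1.20 Å at the transition state. For comparison, the minima on either side have O4-H4 measuring 1.00 Å at the reactant end of the path, O5-H4 measuring 0.98 Å at the product end of the path and C1-O4 measuring 1.43 Å. What moves in that imaginary mode? O5-H4 makes up 52% of the stretching of the three forming and breaking bonds in the imaginary mode, O4-H4 makes up 47% of the stretching of the three forming and breaking bonds in the imaginary mode and C1-O4 makes up 1% of the stretching of the three forming and breaking bonds in the imaginary mode.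

To judge progress I need a yardstick: bond orders are Wiberg bond orders in the IAO basis and charges are IAO charges, at B3LYP-D3(BJ)/def2-SVP. How far has each bond come at the saddle point? C1-O4 has made 28% of its change in bond order at the transition state, O5-H4 has made 38% of its change in bond order and O4-H4 has made 36% of its change in bond order. The three forming and breaking bonds have made 34% of their change in bond order on average, and the saddle point is early.

Now the hydrogen's two bonds. Along the path O5-H4 and O4-H4 change together, and at the transition state, O5-H4 and O4-H4 are about equally far along. For the whole path, along the path the bonds change in one stage.

Next, the electrons. Partner A has given up 0.10 e of charge at the transition state, and partner B has taken up 0.10 e of charge at the transition state. On the frontier orbitals, the gap from the HOMO of partner B to the LUMO of partner A at B3LYP-D3(BJ)/def2-SVP, 6.5 eV, is larger than the gap from the HOMO of partner A to the LUMO of partner B at B3LYP-D3(BJ)/def2-SVP, 6.2 eV.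

That leaves the cost of the step. For the energies, here the level is ωB97M-V/def2-TZVP//B3LYP-D3(BJ)/def2-SVP in the gas phase, energies are told in electronic energy and a barrier is measured from the complex of the two partners, save where something else is named. The calculation gives a barrier that comes to 15.0 kcal/mol above the complex of the two partners, in electronic energy at ωB97M-V/def2-TZVP//B3LYP-D3(BJ)/def2-SVP in the gas phase. Anyone planning this step also has to pick a solvent. At B3LYP-D3(BJ)/def2-SVP, in electronic energy, the SMD (solvation model based on density) continuum model of acetonitrile in place of the gas phase moves the barrier, counted from the complex of the two partners, by 0.2 kcal/mol: the two values count as about the same. The step closes with a reaction energy of -20.8 kcal/mol between the minima at the two ends of the path, in electronic energy at ωB97M-V/def2-TZVP//B3LYP-D3(BJ)/def2-SVP in the gas phase.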